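`CCC(=O)/[CH:9]=[CH:4]/[O:8][CH2:1][C:6]#[CH:7]>>CCC(=O)[C@@H:9]([CH:7]=[C:6]=[CH2:1])[CH:4]=[O:8]` is the propanoyl member; `c1ccc(O/[CH:9]=[CH:4]/[O:8][CH2:1][C:6]#[CH:7])cc1>>c1ccc(O[C@@H:9]([CH:7]=[C:6]=[CH2:1])[CH:4]=[O:8])cc1` is the phenoxy member. Taken from left to right as drawn, the one reaction is a propargyl Claisen-type [3,3]-sigmatropic rearrangement to an allene and so is the other.

The single change between the two structures is the group on C9: a propanoyl group in the propanoyl member, a phenoxy group in the phenoxy member. Each left-hand side is an open chain in which C9 is double-bonded to C4, C4 is bonded to O8, O8 to the methylene carbon C1, and C1 to C6, with a triple bond from C6 to the terminal carbon C7. Each right-hand side carries an aldehyde group, C4 with O8, and an allene, running from C7 through C6 to the methylene end C1, both on the one carbon C9, which also holds a hydrogen. The same bonds differ in both members. C9-C7 is a new bond, and O8-C1 is lost. C4-O8 rises to a double bond, C1-C6 rises to a double bond, C9-C4 drops to a single bond, and C6-C7 drops to a double bond. The changed group is bonded directly to C9 on both sides, and C9 is an atom whose bonds change.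

A difference of 1.0 kcal/mol or less is too close to call; above that, the lower reaction energy is the more negative or less positive one; for both members the reaction energy is taken between the reactant and the product, each at its lowest located minimum, right-hand side less left-hand side; the reaction energies compared come from the single level B3LYP-D3(BJ)/def2-SVP, for the gas phase; structures are not part of the comparison: reactants and products are those of B3LYP-D3(BJ)/def2-SVP, and so are the harmonic frequencies; free energy is meant at 298.15 K, with each molecule as an ideal gas at 1 atm. In electronic energy, -17.4 kcal/mol is computed as the reaction energy of the propanoyl member, -25.3 kcal/mol as that of the phenoxy member; the two differ by 7.9 kcal/mol, with the phenoxy member the lower. Taken in free energy, the reaction energy is -19.6 kcal/mol in the propanoyl member's case and -26.4 kcal/mol in the phenoxy member's, so that the phenoxy member lies 6.8 kcal/mol lower. On paper, the phenoxy member's reaction forwards and the propanoyl member's backwards add up to an exchange, whose energy is the phenoxy member's reaction energy less the propanoyl member's. Between electronic energy and free energy the shifts in reaction energy are -2.2 kcal/mol for the propanoyl member, -1.1 kcal/mol for the phenoxy member; the difference was -7.9 kcal/mol and becomes -6.8 kcal/mol: a change of 1.1 kcal/mol. For 79 pairs from 54 reactions of the class, the median shift of a reaction energy is 1.2 kcal/mol in size, the median change of a difference 0.9 kcal/mol; eight in ten differences change by 1.5 kcal/mol or less; 69 pairs can be ranked in electronic energy, and in free energy the ranking is unchanged in 67, reversed in none and lost, as too close, in 2; this pair was itself counted. For a pair of the class that was not counted, the difference in electronic energy serves as the estimate in free energy, to within 1.5 kcal/mol eight times out of ten; the ranking is kept in 67 of 69 ranked pairs; one reaction energy alone shifts by 1.2 kcal/mol in the median, more than the 0.9 kcal/mol of a difference but short of double; the counts compare one setting with the other and give no verdict on the harmonic treatment. This pair: a change of 1.1 kcal/mol in the difference, within the 1.5 kcal/mol that covers eight pairs in ten; the ranking is the same both times: the phenoxy member lies lower in electronic energy and in free energy.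

How often such an estimate holds was counted on some computed cases of the class; for further cases it may hold less often.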